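`O=C[CH2:6][CH2:4][O:1][CH3:8]`

Six atoms make up the ring in which the bonds change at the saddle point: O1, C4, C6, H6, H8 and C8. In the reactant `O=C[CH2:6][CH2:4][O:1][CH3:8]` these atoms already lie along one chain. The methyl carbon C8 carries H8 and is bonded to the ether oxygen O1. O1 is bonded to the methylene carbon C4. C4 is bonded to C6, which carries H6 and stands next to the aldehyde group. The whole step is `O=C[CH2:6][CH2:4][O:1][CH3:8]>>[O:1]=[CH2:8].O=C[CH:6]=[CH2:4].[H][H]`.

Read around the ring, the changes alternate. C8-H8 breaks, C6-H6 breaks and O1-C4 breaks. H8-H6 forms and gives `[H][H]`. C8-O1 rises to a double bond and gives `C=O`. C4-C6 rises to a double bond and gives `C=CC=O`, in which the aldehyde group is kept as it was. One molecule thus becomes three.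

The saddle point and the minima on both sides of it were optimised at B3LYP-D3(BJ)/def2-SVP in the gas phase; the two other levels enter as single points on those structures. What remains open is a matter of numbers. How high is the barrier of this fragmentation, and how much does that number move when the level is changed while the structures are kept? What does the reaction energy come to at each of the three levels?

A convention is needed to begin with: the level is B3LYP-D3(BJ)/def2-SVP in the gas phase and the energies are given in electronic energy, unless something else is named; a barrier is counted from the minimum at the reactant end of the path.

The shift comes ahead of the absolute values. For the change that alters both the name of the method and the basis set, the calculation gives a plain statement: set against B3LYP-D3(BJ)/def2-SVP, M06-2X/def2-TZVP//B3LYP-D3(BJ)/def2-SVP raises the barrier, counted from the minimum at the reactant end of the path, by 9.0 kcal/mol, both in electronic energy in the gas phase.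

As for the barriers themselves, keeping the structures of the saddle point and of the minima on both sides as B3LYP-D3(BJ)/def2-SVP gave them, the barrier in electronic energy above the minimum at the reactant end of the path in the gas phase is 71.2 kcal/mol at B3LYP-D3(BJ)/def2-SVP, 72.2 kcal/mol at B3LYP/def2-SVP and 80.2 kcal/mol at M06-2X/def2-TZVP.

The reaction energies belong to the same three levels and are taken in the same order. On the geometry's own level the calculation gives a 39.4 kcal/mol reaction energy in electronic energy between the minima at the two ends of the path at B3LYP-D3(BJ)/def2-SVP in the gas phase. The single points give a 37.6 kcal/mol reaction energy in electronic energy between the minima at the two ends of the path at B3LYP/def2-SVP//B3LYP-D3(BJ)/def2-SVP in the gas phase, and then a 43.1 kcal/mol reaction energy in electronic energy between the minima at the two ends of the path at M06-2X/def2-TZVP//B3LYP-D3(BJ)/def2-SVP in the gas phase.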